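`C[Se@:4](=[O:1])[CH2:6][CH2:3]c1ccncc1`

Take H3-O1, H3-C3 and C6-Se4, the bonds to be made and broken here: `C[Se@:4](=[O:1])[CH2:6][CH2:3]c1ccncc1>>C[Se:4][OH:1].c1cc([CH:3]=[CH2:6])ccn1`. As drawn, from left to right, this step is a selenoxide syn elimination.

So what do you have in front of you? One molecule on the left, two on the right. Start with the left side, `C[Se@:4](=[O:1])[CH2:6][CH2:3]c1ccncc1`. What does the selenium carry? As drawn, Se4 has three groups: a methyl group, the oxygen O1 on a double bond, and the methylene carbon C6. The drawing also marks Se4 as a stereocentre, and no formal charge appears anywhere. From C6 the chain runs to C3, a second methylene carbon, and C3 bears a pyridine ring. Where on the ring? Count round its six atoms from the nitrogen, and you find the chain on the carbon opposite that nitrogen. Of the two hydrogens on C3, the one that moves is called H3. Now read along the named atoms: O1 is on Se4, Se4 on C6, C6 on C3, and C3 on H3. That line holds every labelled atom of the step.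

What changes along it? H3-C3 breaks and H3-O1 forms, so the hydrogen passes from carbon to oxygen. C6-Se4 breaks, and the one molecule becomes two. C3-C6 rises to a double bond.

And what is new on the right? In `C[Se:4][OH:1]`, Se4 keeps its methyl group and now holds O1 by a single bond, with the former H3 on O1 and the stereo mark gone. In `[CH2:6]=[CH:3]c1ccncc1`, the pyridine ring carries a vinyl group, with C3 bearing one hydrogen and C6 two.

Geometries from B3LYP-D3(BJ)/def2-SVP; on them electronic energies in the gas phase, barriers from the reactant at its lowest located minimum. From B3LYP-D3(BJ)/def2-SVP to ωB97M-V/def2-TZVP this step's barrier goes from 17.3 kcal/mol to 23.3 kcal/mol: by +6.0 kcal/mol. Its class, 64 steps computed alike, has a median of +7.7 kcal/mol for that change, with eight of ten from +6.2 kcal/mol to +9.2 kcal/mol: this step lies under the lower end of that span. A next step of this class computed alike: its barrier at B3LYP-D3(BJ)/def2-SVP plus the class's median, give or take 1.5 kcal/mol, is what to expect at ωB97M-V/def2-TZVP: it held in eight of ten or more of these steps. For this step the sum did not come within the allowance: 25.0 kcal/mol, 1.7 kcal/mol from its barrier at ωB97M-V/def2-TZVP; taken as it is, the barrier at B3LYP-D3(BJ)/def2-SVP misses that at ωB97M-V/def2-TZVP by 6.0 kcal/mol; this step is itself among the 64 steps counted.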